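A: We stand at the reactant end, with the reaction as drawn: `CC(C)(C)[C:1]#[N+:8][CH-:6][C:9](C)=[CH2:4]>>CC(C)(C)[C:1]1=[N:8][CH:6]=[C:9](C)[CH2:4]1`.

B: Read the reactant for me.

A: C1 carries the tert-butyl group and a triple bond to N8, which holds the formal positive charge. N8 is joined to C6, which holds the formal negative charge. C6 is joined to C9, and C9 bears a methyl group and a double bond to the methylene end, C4.

B: And the product, `CC1=CN=C(C(C)(C)C)C1`?

A: It holds a five-membered ring, and as drawn it carries no formal charge. C1-C4 forms and closes that ring, joining the two ends of the chain C1, N8, C6, C9, C4. C9-C4 drops to a single bond, and C6-C9 rises to a double bond. C1-N8 is drawn triple in the reactant and double in the product.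

B: What stays as it is?

A: The tert-butyl group stays on C1, and the methyl group stays on C9.

B: Which class of step is this?

A: As drawn, from left to right, this step is a 1,5-electrocyclisation of a C-vinyl nitrile ylide.

B: Which setting do the numbers belong to, and what do bond orders mean here?

A: The setting, unless another is named: electronic energy, B3LYP-D3(BJ)/def2-SVP, the gas phase, with a barrier measured from the minimum at the reactant end of the path; bond orders are Wiberg bond orders in the IAO basis.

B: Then follow the path from the reactant end.

A: Watch C1 and C4 on the computed path. 24% into the stretch of the path in which the bonds change, the electronic energy at B3LYP-D3(BJ)/def2-SVP in the gas phase stands at 11.7 kcal/mol above the minimum at the reactant end of the path; C1-C4 is 2.58 Å long (bond order 0.22).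

B: Where does the transition state lie?

A: The transition state is reached at 35% of the stretch of the path in which the bonds change.

B: How high does it stand?

A: The calculation gives a barrier that comes to 12.3 kcal/mol above the minimum at the reactant end of the path, in electronic energy at B3LYP-D3(BJ)/def2-SVP in the gas phase. Beside it stands a barrier that comes to 10.0 kcal/mol above the minimum at the reactant end of the path, in electronic energy at ωB97M-V/def2-TZVP//B3LYP-D3(BJ)/def2-SVP in the gas phase.

B: Is that transition state early or late, going by the forming bond?

A: Early or late is judged here by the bond order: the forming bond has come 24% of its way at the transition state (early under 40%, late over 60%), which makes it early; the place on the way, in per cent of the stretch, is a second measure. Along the path the bonds change in one stage.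

B: Where on the path is C1-C4 half changed?

A: C1-C4 is half changed at 53% of the stretch of the path in which the bonds change.

B: Now C1 and C4 once more, past the transition state.

A: 77% into the stretch of the path in which the bonds change, the electronic energy at B3LYP-D3(BJ)/def2-SVP in the gas phase stands at 7.6 kcal/mol below the minimum at the reactant end of the path; C1-C4 is 1.93 Å long (bond order 0.81). In the calculation, the path goes on beyond the point at 77% of that stretch: the energy there is still 33.8 kcal/mol above the minimum at the product end of the path. The step has a -41.4 kcal/mol reaction energy between the minima at the two ends of the path, in electronic energy at B3LYP-D3(BJ)/def2-SVP in the gas phase. B3LYP-D3(BJ)/def2-SVP puts this step's reaction energy too high: on the same geometries ωB97M-V/def2-TZVP gives -49.7 kcal/mol.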